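Look at `C(C(c1[n:8][n:9](-[c:4]2[c:5](ccc[cH:6]2)[Cl:11])[c:3](-[c:10]2ccc(S(=O)(=O)N)c[cH:7]2)[cH:1]1)=O)C`, compound P, and begin at the propanoyl chain. Its carbonyl carbon sits on a pyrazole ring; walk round that ring to C3, which holds a sulfamoylphenyl ring through C3-C10, and step on to N9, where a chlorophenyl ring hangs by N9-C4. Now take `[c:18]1([C:16]#N)[c:15]([c:17](nn(c1=O)CCO)-[c:19]1c(Cl)cccc1)-[c:13]1[cH:14]ccc[c:12]1Cl`, compound Q, and begin at the hydroxyethyl tail on a ring nitrogen of a pyridazinone. Walk past the ring carbonyl and C18, which holds the nitrile carbon C16, and arrive at C15, where a chlorophenyl ring hangs by C15-C13. You ask what it costs each of them to swing that ring through. The origin of the structures and energies is a neural network potential, OrbMol v2. Both turning rings are chlorophenyl groups, and both heterocycles hold a further aryl ring beside the moving bond. The step, each time, is a turn about the bond that joins two aromatic rings, through the flat form. They part at the root: compound P turns on a ring nitrogen of a pyrazole, compound Q on a ring carbon of a pyridazinone.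

Start with compound P. Around N9-C4 of compound P, C3 bears an aryl ring, N8 is bare, C5 bears a chlorine and C6 bears a hydrogen. Going through the plane brings C3 of compound P past C6 and N8 past C5. In the first minimum the twist about N9-C4 of compound P is about 70°, at the saddle point 0°, in the second minimum about 70°. At the saddle point, where C3 of compound P meets C6, C10···H6 is down to 2.21 Å, and where N8 of compound P passes C5, N8···Cl11 closes to 2.82 Å at the transition state. At the transition state N9-C4 of compound P comes to 1.43 Å; it is 1.42 Å in the first minimum and 1.42 Å in the second minimum. C3-C10 of compound P turns as well on the way. The zero is the first minimum, with gas-phase electronic energy. The path climbs over a 12.1 kcal/mol barrier for compound P. A single starting conformer stands behind each barrier. The end minus the start of compound P is 0.3 kcal/mol, too little to call one the lower.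

Walk the same path on the other drawing. Around C15-C13 of compound Q, C12 bears a chlorine, C14 bears a hydrogen, C18 bears a cyano group and C17 bears an aryl ring. At the saddle point C18 of compound Q faces C14 and C17 faces C12. The twist of one ring against the other of compound Q goes from about 75° in the first minimum to 11° in the transition structure and to about 70° in the second minimum. Where C18 of compound Q passes C14, the nearest approach is C16···H14 at 2.10 Å. C17-C19 of compound Q turns as well on the way. The journey demands a climb of 29.3 kcal/mol to the saddle point for compound Q. Each molecule has a single computed saddle point here, and others may exist. The end of compound Q lies at 0.8 kcal/mol against the start, which counts as level. The potential approximates ωB97M-V/def2-TZVPD. Now set the two paths side by side. Compound P passes over a barrier 17.2 kcal/mol lower than that of compound Q. Read that figure with both drawings in view, ring by ring and group by group. These are different molecules, so a gap in barrier need not come from the axis alone.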